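In `C[C:9]#[C:6]C.CC(C)C[S:1][OH:5]>>CC(C)C[S@:1](/[C:6](C)=[CH:9]/C)=[O:5]`, each carbon of the triple bond, C6 and C9, carries one methyl group, so the two ends of the alkyne bear the same group and only the labels tell them apart. On the other partner, S1 carries a branched four-carbon chain through a methylene group. S1 also carries O5, and O5 carries H5.

On the right of the arrow the two molecules have become one. S1 now sits on C6 and still holds O5, which is drawn doubly bonded to it. H5 has moved to C9, C6 and C9 are joined by a double bond, and each methyl group stays on its carbon. Reading the two sides against each other, C9-H5 forms, C6-S1 forms and O5-H5 breaks. These changes involve the five atoms S1, O5, H5, C9 and C6. The step drawn here, read from left to right, is a syn addition of a sulfenic acid to an alkyne over five centres, giving the vinyl sulfoxide.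

What is open is where the transition state lies on this path, how high it stands, and whether the bonds change together or one after the other. Here the level is B3LYP-D3(BJ)/def2-SVP in the gas phase, energies are told in electronic energy and a barrier is measured from the complex of the two partners, save where something else is named. By bond order is meant the Wiberg bond order in the IAO basis, by charge the IAO charge.

The distances to read are those from H5 to C9 and to O5, and from S1 to C6. 26% into the stretch of the path in which the bonds change, the electronic energy at B3LYP-D3(BJ)/def2-SVP in the gas phase stands at 16.8 kcal/mol above the complex of the two partners; C9-H5 is 1.74 Å long (bond order 0.14), C6-S1 is 2.56 Å long (0.17), O5-H5 is 1.02 Å long (0.72).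

Where, along the motion of H5 from O5 to C9, does the transition state lie? 45% of the stretch of the path in which the bonds change lies before the transition state.

How high does the path climb on the way to that point? The climb comes out as a barrier of 21.4 kcal/mol at B3LYP-D3(BJ)/def2-SVP in the gas phase, in electronic energy, above the complex of the two partners, and right beside it stands a barrier of 24.4 kcal/mol at ωB97M-V/def2-TZVP//B3LYP-D3(BJ)/def2-SVP in the gas phase, in electronic energy, above the complex of the two partners.

How far have the three bonds come at that saddle point? Early or late is judged here by the bond orders: on average the three forming and breaking bonds have come 42% of their way at the transition state (early under 40%, late over 60%), which makes it central; the place on the way, in per cent of the stretch, is a second measure.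

Of the two bonds to H5, which has come further at the transition state? At the transition state, O5-H5 and C9-H5 are about equally far along.

Do O5-H5 and C9-H5 change together or one after the other? Along the path O5-H5 and C9-H5 change together.

And where on the stretch does the new bond to sulfur, C6-S1, stand at its midpoint? C6-S1 is half changed at 47% of the stretch of the path in which the bonds change. The path runs in one stage.

Back to H5 and S1, with the same three distances in view. 98% into the stretch of the path in which the bonds change, the electronic energy at B3LYP-D3(BJ)/def2-SVP in the gas phase stands at 4.9 kcal/mol below the complex of the two partners; C9-H5 is 1.10 Å long (bond order 0.86), C6-S1 is 1.92 Å long (0.80), O5-H5 is 1.87 Å long (0.06).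

The path goes on beyond the point at 98% of that stretch: the energy there is still 7.5 kcal/mol above the minimum at the product end of the path. The calculation gives a -12.4 kcal/mol reaction energy at B3LYP-D3(BJ)/def2-SVP in the gas phase, in electronic energy, between the minima at the two ends of the path. Oxidised sulfur needs a larger basis than def2-SVP. With the geometries unchanged, a better level, ωB97M-V/def2-TZVP, gives this step a reaction energy of -20.2 kcal/mol.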